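The bonds to be made in `COC(=O)[C:3]#[N+:9][N-:4]C.CCS(=O)(=O)[C:2]#[N:1]>>CCS(=O)(=O)[c:2]1[n:4](C)[n:9][c:3](C(=O)OC)[n:1]1` are C3-N1 and N4-C2. As drawn, from left to right, this step is a 1,3-dipolar cycloaddition of a nitrile imine to a nitrile. No link between two atoms is gone on the product side. The left side holds two molecules. The nitrile imine `COC(=O)[C:3]#[N+:9][N-:4]C` has C3 triply bonded to N9 and N9 singly bonded to N4, and its drawing places a formal positive charge on N9 and a formal negative charge on N4. C3 carries a methyl ester group, attached through the carbonyl carbon, and N4 carries a methyl group. The nitrile `CCS(=O)(=O)[C:2]#[N:1]` has C2 triply bonded to N1; C2 carries an ethylsulfonyl group, attached through sulfur, and N1 has no substituent. The right side holds one molecule, `CCS(=O)(=O)[c:2]1[n:4](C)[n:9][c:3](C(=O)OC)[n:1]1`, a triazole with no formal charges, whose five-membered ring runs from C2 through N4, N9, C3 and N1 back to C2. The new bond C3-N1 joins the ester-bearing carbon of the nitrile imine to the nitrogen of the nitrile. The new bond N4-C2 joins the methyl-bearing nitrogen of the nitrile imine to the sulfonyl-bearing carbon of the nitrile. In a drawing of the ring with localised bonds, C3-N9 and N1-C2 are double bonds. Electronic energies in the gas phase are used throughout; by reaction energy is meant the difference between the separate, relaxed molecules of the two sides; the two levels differ in how the energy is computed, not in the structures: the geometries are those of B3LYP-D3(BJ)/def2-SVP. This step's reaction energy reads -94.9 kcal/mol at B3LYP-D3(BJ)/def2-SVP and -83.7 kcal/mol at B3LYP-D3(BJ)/def2-TZVP: a shift of +11.2 kcal/mol. Within the class, over 63 counted steps, the shift has a median of +9.2 kcal/mol, eight of ten from +8.1 kcal/mol to +10.5 kcal/mol; among those counted, this step lies over that span. For a further step in this class, its reaction energy at B3LYP-D3(BJ)/def2-SVP plus 9.2 kcal/mol stands for the one at B3LYP-D3(BJ)/def2-TZVP, give or take 1.3 kcal/mol, as far as that span reaches from the median; the margin tells how well the one level can stand in for the other in this class, not how accurate either is. Applied to this step, the rule turns -94.9 kcal/mol into -85.7 kcal/mol (plus 9.2 kcal/mol), where B3LYP-D3(BJ)/def2-TZVP gives -83.7 kcal/mol, a gap of 2.0 kcal/mol, outside the margin.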